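The forecaster thought first of a hydroxyl oxygen shifting from nitrogen to carbon within one molecule. The reactant is `ON=C=C1CC1` and the product is `N#CC1(O)CC1`; with labels the step is `C1C[C:8]1=[C:6]=[N:2][OH:7]>>C1C[C:8]1([C:6]#[N:2])[OH:7]`. Read off the drawings, O7 sits on N2 in the reactant and on C8 in the product. C8 is a member of the three-membered carbon ring on both sides. O7-N2 breaks and O7-C8 forms. C6 lies between N2 and C8, and the four reacting atoms make a four-membered ring at the saddle point.

The forecaster pictured a single bridged transition state with O7 partly bonded to both N2 and C8. It reasoned that trading a weak nitrogen-oxygen bond for a cyano group and a strong carbon-oxygen bond should release much energy, and that this alone would argue for an early transition state. The forecaster argued that the bridged geometry would nonetheless force the oxygen to sit about equally distant from its old and its new partner. The forecaster concluded that the transition state would be central. It expected both changing bonds to be stretched by a like amount beyond their normal lengths, and it expected the breaking bond to be the shorter of the two since the oxygen begins on nitrogen. On the barrier, the forecaster reasoned that a shift of this kind over a cumulated framework would be orbitally awkward. It thought that bending the linear framework and partly cleaving a sigma bond would both have to be paid for. The forecaster judged that the small ring on C8 would help the incoming oxygen somewhat, but it expected a demanding climb all the same.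

Now the geometry from the calculation. The breaking bond shows an O7-N2 distance of 1.43 Å in the reactant as the data set optimised it. At the saddle point the calculation gives 1.89 Å for O7-N2 and 2.25 Å for O7-C8 at the transition state. The new bond shows an O7-C8 distance of 1.40 Å in the product as the data set optimised it. The saddle point has a single imaginary frequency of 526i cm-1.

Distances are one measure of a bond and bond orders are another. A word on definitions: the bond orders are of Wiberg's kind, in the IAO basis and the charges are IAO charges, at B3LYP-D3(BJ)/def2-SVP on the data set's geometries. The calculation gives O7-N2 with a bond order of 0.60 at the transition state and O7-C8 with a bond order of 0.37. The two framework bonds appear as C6-N2 with a bond order of 2.21 and C8-C6 with a bond order of 1.46. As shares of the change between the two sides: O7-N2 has made 40% of its change in bond order, and O7-C8 has made 33% of its change in bond order. On average, the two forming and breaking bonds have made 37% of their change in bond order on average.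

The charges tell where the electrons sit. For the migrating oxygen the calculation gives O7 with a charge of -0.41 e in the reactant as the data set optimised it, and then O7 with a charge of -0.56 e at the transition state. For the ring carbon that receives it the calculation gives C8 with a charge of -0.08 e in the reactant as the data set optimised it, and then C8 with a charge of 0.17 e at the transition state.

What remains is the energy. As a convention, unless something else is named, an energy here is an electronic energy at B97-D3/def2-mSVP in the gas phase, and a barrier is counted from the reactant as the data set optimised it. The saddle point and the energies at B97-D3/def2-mSVP come from the data set of Grambow, Pattanaik and Green, which checked that the motion of the imaginary mode fits the bonds that change and reports no path followed down from the saddle point; ours, on the data set's geometries, are the bond orders, the charges and any energy named at B3LYP-D3(BJ)/def2-SVP. The data set lists this step in the opposite direction: the side told here as the reactant is the one that it lists as the product, and the barrier told here is counted from the data set's own energies of the saddle point and of that side. The calculation gives a barrier in electronic energy at B97-D3/def2-mSVP in the gas phase (above the reactant as the data set optimised it) that comes to 45.0 kcal/mol. A second functional on the same geometries gives a barrier in electronic energy at B3LYP-D3(BJ)/def2-SVP//B97-D3/def2-mSVP in the gas phase (above the reactant as the data set optimised it) that comes to 52.1 kcal/mol. For the step as a whole the calculation gives a reaction energy in electronic energy at B97-D3/def2-mSVP in the gas phase (between the two sides as the data set optimised them) that comes to -54.7 kcal/mol. The way back faces a reverse barrier in electronic energy at B97-D3/def2-mSVP in the gas phase (above the product as the data set optimised it) that comes to 99.7 kcal/mol.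

That leaves the verdicts, item by item. On the breaking bond: the blind forecast of 1.85 Å for O7-N2 at the transition state was 0.04 Å too short, which counts as a hit. On the forming bond: the forecast of 2.00 Å for O7-C8 was 0.25 Å too short. On the look of the saddle point: the blind forecast that the transition state would be central does not hold: this is an early transition state. On the height of the climb: the blind forecast of 42.0 kcal/mol for the barrier in electronic energy at B97-D3/def2-mSVP in the gas phase (above the reactant as the data set optimised it) was 3.0 kcal/mol too low.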